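I start with the structures: `C[C@@:8]1(C2CC2)[CH:2]=[CH:5][CH2:1][S:3]1(=O)=O>>C/[C:8](C1CC1)=[CH:2]\[CH:5]=[CH2:1].O=[S:3]=O`. The ring on the left has five atoms: C8, C2, C5, C1 and S3. C8 carries a methyl group and a cyclopropyl group, and it sits between S3 and C2. C1 is a methylene carbon on the other side of S3, so the two carbons bonded to S3 are different. One bears two carbon groups and the other bears hydrogens. S3 holds two oxygens. C2-C5 is the double bond of the ring.

Now the right side. S3 stands alone with its two oxygens, and the four ring carbons form an open chain. So C8-S3 breaks and C1-S3 breaks. Two bonds break. C8-C2 rises to a double bond, C5-C1 rises to a double bond, and C2-C5 drops to a single bond.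

The step drawn here, read from left to right, is a cheletropic loss of sulfur dioxide from a 3-sulfolene to a diene.

I have the step. What I need now is its barrier, and how far that number differs from level to level. The saddle point and the minima on both sides were optimised at B3LYP-D3(BJ)/def2-SVP, and every other level here is a single point on those structures.

What follows is electronic energy at B3LYP-D3(BJ)/def2-SVP in the gas phase wherever nothing else is named, with each barrier counted from the reactant at its lowest located minimum.

How high is the saddle point at the level of the geometry? The calculation gives a 19.6 kcal/mol barrier in electronic energy above the reactant at its lowest located minimum at B3LYP-D3(BJ)/def2-SVP in the gas phase. What separates the two sides? The full step carries a reaction energy of 8.2 kcal/mol in electronic energy between the separate, relaxed molecules of the two sides at B3LYP-D3(BJ)/def2-SVP in the gas phase.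

I keep the structures and change the level. I take a new functional next, with the same basis set. What is the barrier now? The saddle point comes out with a 27.4 kcal/mol barrier in electronic energy above the reactant at its lowest located minimum at PBE0-D3(BJ)/def2-SVP//B3LYP-D3(BJ)/def2-SVP in the gas phase. For the two sides I get a reaction energy of 19.0 kcal/mol in electronic energy between the separate, relaxed molecules of the two sides at PBE0-D3(BJ)/def2-SVP//B3LYP-D3(BJ)/def2-SVP in the gas phase. I write down the shift. Going from B3LYP-D3(BJ)/def2-SVP to PBE0-D3(BJ)/def2-SVP//B3LYP-D3(BJ)/def2-SVP, in electronic energy in the gas phase, raises the barrier, counted from the reactant at its lowest located minimum, by 7.8 kcal/mol.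

One functional, another basis set: that is my next stop. How high is the saddle point here? I find a 32.2 kcal/mol barrier in electronic energy above the reactant at its lowest located minimum at PBE0-D3(BJ)/def2-TZVP//B3LYP-D3(BJ)/def2-SVP in the gas phase. The two sides stand at a reaction energy of 21.6 kcal/mol in electronic energy between the separate, relaxed molecules of the two sides at PBE0-D3(BJ)/def2-TZVP//B3LYP-D3(BJ)/def2-SVP in the gas phase. Again the shift. Going from B3LYP-D3(BJ)/def2-SVP to PBE0-D3(BJ)/def2-TZVP//B3LYP-D3(BJ)/def2-SVP, in electronic energy in the gas phase, raises the barrier, counted from the reactant at its lowest located minimum, by 12.6 kcal/mol.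

I hold that basis set and replace the functional. What does the saddle point cost? This time I have a 34.4 kcal/mol barrier in electronic energy above the reactant at its lowest located minimum at ωB97M-V/def2-TZVP//B3LYP-D3(BJ)/def2-SVP in the gas phase. The step as a whole carries a reaction energy of 16.2 kcal/mol in electronic energy between the separate, relaxed molecules of the two sides at ωB97M-V/def2-TZVP//B3LYP-D3(BJ)/def2-SVP in the gas phase. And the shift? Going from B3LYP-D3(BJ)/def2-SVP to ωB97M-V/def2-TZVP//B3LYP-D3(BJ)/def2-SVP, in electronic energy in the gas phase, raises the barrier, counted from the reactant at its lowest located minimum, by 14.8 kcal/mol.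

One level remains, with a functional and a basis set of its own. What is the barrier there? I arrive at a 30.6 kcal/mol barrier in electronic energy above the reactant at its lowest located minimum at M06-2X/6-31G(d)//B3LYP-D3(BJ)/def2-SVP in the gas phase. Between the two sides stands a reaction energy of 15.7 kcal/mol in electronic energy between the separate, relaxed molecules of the two sides at M06-2X/6-31G(d)//B3LYP-D3(BJ)/def2-SVP in the gas phase. I close with the shift. Going from B3LYP-D3(BJ)/def2-SVP to M06-2X/6-31G(d)//B3LYP-D3(BJ)/def2-SVP, in electronic energy in the gas phase, raises the barrier, counted from the reactant at its lowest located minimum, by 11.0 kcal/mol.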